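On the azide `COc1ccc([N:7]=[N+:8]=[N-:3])cc1`, N7 stands at one end of the chain of three nitrogens and carries a benzene ring, and that ring bears a methoxy group at the position opposite N7. As drawn, N8 in the middle has the formal positive charge and N3, at the far end, the formal negative charge, with no substituent on it. On the alkene `N#C[C:4](C#N)=[CH2:1]`, C4 bears two cyano groups, while C1 is a methylene end with two hydrogens and no other group.

The right side of the arrow is `COc1ccc([N:7]2[N:8]=[N:3][CH2:1][C:4]2(C#N)C#N)cc1`. There N7 is joined to C4 and N3 to C1, so a ring of five atoms has closed: N7, N8, N3, C1 and C4. Two bonds must form, N7-C4 and N3-C1. C4-C1 drops to a single bond, and N7-N8 drops to a single bond. The two cyano groups stay on C4, and the methoxy-bearing ring stays on N7.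

As drawn, from left to right, this step is a 1,3-dipolar cycloaddition of an azide to an alkene.

The saddle point of this step and the minima on both sides were optimised at B3LYP-D3(BJ)/def2-SVP. Every other level named below is a single point on those geometries. How high is the barrier at the geometry's own level, and what does the reaction energy come to? How far do these two numbers differ from one level to the next?

Unless the sentence names something else, read every energy as electronic energy at B3LYP-D3(BJ)/def2-SVP in the gas phase and every barrier as measured from the separated molecules. For the saddle point, the calculation gives a barrier of 8.5 kcal/mol above the separated molecules, in electronic energy at B3LYP-D3(BJ)/def2-SVP in the gas phase. The step as a whole has a reaction energy that comes to -16.6 kcal/mol between the separate, relaxed molecules of the two sides, in electronic energy at B3LYP-D3(BJ)/def2-SVP in the gas phase.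

What does B3LYP-D3(BJ)/6-31G(d) make of the same structures? Those geometries yield a barrier of 6.8 kcal/mol above the separated molecules, in electronic energy at B3LYP-D3(BJ)/6-31G(d)//B3LYP-D3(BJ)/def2-SVP in the gas phase. The two sides of the arrow now stand apart by a reaction energy that comes to -17.9 kcal/mol between the separate, relaxed molecules of the two sides, in electronic energy at B3LYP-D3(BJ)/6-31G(d)//B3LYP-D3(BJ)/def2-SVP in the gas phase. Set against B3LYP-D3(BJ)/def2-SVP, B3LYP-D3(BJ)/6-31G(d)//B3LYP-D3(BJ)/def2-SVP lowers the barrier, counted from the separated molecules, by 1.7 kcal/mol; both barriers are in electronic energy in the gas phase.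

And with another functional, at PBE0-D3(BJ)/def2-TZVP? Here the saddle point comes out with a barrier of 10.4 kcal/mol above the separated molecules, in electronic energy at PBE0-D3(BJ)/def2-TZVP//B3LYP-D3(BJ)/def2-SVP in the gas phase. For the whole step, the same geometries give a reaction energy that comes to -19.8 kcal/mol between the separate, relaxed molecules of the two sides, in electronic energy at PBE0-D3(BJ)/def2-TZVP//B3LYP-D3(BJ)/def2-SVP in the gas phase. Set against B3LYP-D3(BJ)/def2-SVP, PBE0-D3(BJ)/def2-TZVP//B3LYP-D3(BJ)/def2-SVP raises the barrier, counted from the separated molecules, by 1.9 kcal/mol; both barriers are in electronic energy in the gas phase.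

Two levels remain, which share one functional and differ in basis set. Take M06-2X/6-311+G(d,p) to begin with. The same geometries yield a barrier of 14.6 kcal/mol above the separated molecules, in electronic energy at M06-2X/6-311+G(d,p)//B3LYP-D3(BJ)/def2-SVP in the gas phase. The step as a whole then has a reaction energy that comes to -20.4 kcal/mol between the separate, relaxed molecules of the two sides, in electronic energy at M06-2X/6-311+G(d,p)//B3LYP-D3(BJ)/def2-SVP in the gas phase. Set against B3LYP-D3(BJ)/def2-SVP, M06-2X/6-311+G(d,p)//B3LYP-D3(BJ)/def2-SVP raises the barrier, counted from the separated molecules, by 6.1 kcal/mol; both barriers are in electronic energy in the gas phase.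

What remains is M06-2X/def2-TZVP. The calculation arrives at a barrier of 17.8 kcal/mol above the separated molecules, in electronic energy at M06-2X/def2-TZVP//B3LYP-D3(BJ)/def2-SVP in the gas phase. Between the two sides of the arrow stands a reaction energy that comes to -16.9 kcal/mol between the separate, relaxed molecules of the two sides, in electronic energy at M06-2X/def2-TZVP//B3LYP-D3(BJ)/def2-SVP in the gas phase. Set against B3LYP-D3(BJ)/def2-SVP, M06-2X/def2-TZVP//B3LYP-D3(BJ)/def2-SVP raises the barrier, counted from the separated molecules, by 9.3 kcal/mol; both barriers are in electronic energy in the gas phase.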